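What can be claimed before any energy is on the table? Only what the drawing holds, so start there: `CC(C)/[N:1]=[C:3](\C)[N-:9][N+:8]#[C:4]c1ccc(Cl)cc1>>CC(C)[n:1]1[c:3](C)[n:9][n:8][c:4]1-c1ccc(Cl)cc1`. On the left, N1 carries an isopropyl group and is double-bonded to C3, which carries a methyl group. C3 is also joined to N9, which has a formal negative charge. N9 is joined to N8, which has a formal positive charge, and N8 is triple-bonded to C4. C4 carries a phenyl ring with chlorine at its para position. On the right, both formal charges are gone and the drawn product holds a five-membered ring. C4-N1 is the one new bond, and it closes that ring.

The step drawn here, read from left to right, is a ring closure of an N-imidoyl nitrile imine to a 4H-1,2,4-triazole.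

What has to be known now? How high is the saddle point between these two ends? Does that figure stay put when the level of theory is changed on the same geometries? And where does the step end? A barrier quoted bare answers none of this, because the reader cannot tell what it was counted in or from where. The convention comes next: unless the sentence names something else, read every energy as electronic energy at ωB97M-V/def2-TZVP on geometries from B3LYP-D3(BJ)/def2-SVP in the gas phase and every barrier as measured from the reactant at its lowest located minimum.

How high, then, is the saddle point? The ring closure has to pass a 3.7 kcal/mol barrier at ωB97M-V/def2-TZVP//B3LYP-D3(BJ)/def2-SVP in the gas phase, in electronic energy, above the reactant at its lowest located minimum.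

Can one figure be trusted alone? A sceptic keeps the geometries, swaps the level and reads each answer: the barrier in electronic energy above the reactant at its lowest located minimum in the gas phase, always with the saddle point and the minima on both sides as optimised at B3LYP-D3(BJ)/def2-SVP, comes to 4.3 kcal/mol at B3LYP-D3(BJ)/def2-SVP, 5.3 kcal/mol at B3LYP/6-31G(d), 4.4 kcal/mol at PBE0-D3(BJ)/def2-TZVP and 3.7 kcal/mol at ωB97M-V/def2-TZVP.

How far do these figures stray from the level that produced the geometries? With B3LYP-D3(BJ)/def2-SVP as the reference, B3LYP/6-31G(d)//B3LYP-D3(BJ)/def2-SVP moves the barrier, counted from the reactant at its lowest located minimum, by no more than 1.0 kcal/mol, in electronic energy in the gas phase: the two values count as about the same. A further comparison stands beside it: with B3LYP-D3(BJ)/def2-SVP as the reference, PBE0-D3(BJ)/def2-TZVP//B3LYP-D3(BJ)/def2-SVP moves the barrier, counted from the reactant at its lowest located minimum, by no more than 0.1 kcal/mol, in electronic energy in the gas phase: the two values count as about the same.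

One question remains: where does the step lead?

The ring closure shows a -51.8 kcal/mol reaction energy at B3LYP-D3(BJ)/def2-SVP in the gas phase, in electronic energy, between the minima at the two ends of the path.

The same path shows a -60.0 kcal/mol reaction energy at ωB97M-V/def2-TZVP//B3LYP-D3(BJ)/def2-SVP in the gas phase, in electronic energy, between the minima at the two ends of the path.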